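The question: how high is the barrier of the step `C[c:7]1[n:8][cH:3][cH:4][n:1][n:5]1.[CH2:10]=[CH2:6]>>C[C@:7]12[N:8]=[CH:3][C@H:4]([N:1]=[N:5]1)[CH2:6][CH2:10]2`, and what does that number depend on?

The molecule `C[c:7]1[n:8][cH:3][cH:4][n:1][n:5]1` is a six-membered ring with three nitrogen atoms. C7 carries the methyl group and stands between N5 and N8, while C4 carries a hydrogen and stands between N1 and C3. C10 and C6 are the two methylene ends of `[CH2:10]=[CH2:6]`. Two bonds form, C7-C10 and C4-C6. C10-C6 drops to a single bond. N5-N1 rises to a double bond, and N8-C3 rises to a double bond. The product `C[C@:7]12[CH2:10][CH2:6][C@H:4]([CH:3]=[N:8]1)[N:1]=[N:5]2` is a bridged bicycle with C7 and C4 as its bridgeheads.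

The step drawn here, read from left to right, is a Diels-Alder reaction of an azine with an alkene.

The forecaster reasoned that three ring nitrogens should give the ring a low-lying empty orbital. It reasoned that the ring would want an electron-rich partner. Ethylene would offer only a moderate orbital match, so the barrier should be fairly high. On the energy of reaction, the forecaster argued that two new carbon-carbon single bonds should outweigh the two pi bonds spent. It expected the lost ring stabilisation and the bridged product to eat much of that gain, so the step should be moderately exothermic.

Now the convention: the level is ωB97M-V/def2-TZVP//B3LYP-D3(BJ)/def2-SVP in the gas phase and the energies are given in electronic energy, unless something else is named; a barrier is counted from the separated molecules. For this step the calculation arrives at an 18.7 kcal/mol barrier in electronic energy above the separated molecules at ωB97M-V/def2-TZVP//B3LYP-D3(BJ)/def2-SVP in the gas phase. The blind forecast of 27.0 kcal/mol for the barrier in electronic energy above the separated molecules at ωB97M-V/def2-TZVP//B3LYP-D3(BJ)/def2-SVP in the gas phase came out 8.3 kcal/mol too high.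

The second starting point is the complex of the two partners, the minimum at the reactant end of the path. Here the step has a 21.7 kcal/mol barrier in electronic energy above the complex of the two partners at ωB97M-V/def2-TZVP//B3LYP-D3(BJ)/def2-SVP in the gas phase. Between the two zeros lies a gap: counted from the complex of the two partners the barrier in electronic energy at B3LYP-D3(BJ)/def2-SVP in the gas phase is 4.2 kcal/mol higher than counted from the separated molecules. Keep basis-set superposition in mind: with a double-zeta basis, partners that sit close use each other's basis functions, so the complex and the saddle point both come out a few kcal/mol too low relative to the separated molecules.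

The next question concerns the method applied to one fixed set of structures. Side by side, the barrier in electronic energy above the separated molecules in the gas phase, always with the saddle point and the minima on both sides as optimised at B3LYP-D3(BJ)/def2-SVP, comes to 15.5 kcal/mol at B3LYP-D3(BJ)/def2-SVP, 18.7 kcal/mol at B3LYP-D3(BJ)/def2-TZVP, 11.8 kcal/mol at PBE0-D3(BJ)/def2-SVP, 20.9 kcal/mol at ωB97X-D/def2-TZVP and 18.7 kcal/mol at ωB97M-V/def2-TZVP. Set against the level of the geometry, going from B3LYP-D3(BJ)/def2-SVP to B3LYP-D3(BJ)/def2-TZVP//B3LYP-D3(BJ)/def2-SVP, in electronic energy in the gas phase, raises the barrier, counted from the separated molecules, by 3.2 kcal/mol. In the same comparison, going from B3LYP-D3(BJ)/def2-SVP to PBE0-D3(BJ)/def2-SVP//B3LYP-D3(BJ)/def2-SVP, in electronic energy in the gas phase, lowers the barrier, counted from the separated molecules, by 3.7 kcal/mol. The third comparison reads on the same footing: going from B3LYP-D3(BJ)/def2-SVP to ωB97X-D/def2-TZVP//B3LYP-D3(BJ)/def2-SVP, in electronic energy in the gas phase, raises the barrier, counted from the separated molecules, by 5.4 kcal/mol.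

Solvent comes last. For acetonitrile, going from the gas phase to a conductor-like polarizable continuum model of acetonitrile at B3LYP-D3(BJ)/def2-SVP, in electronic energy, moves the barrier, counted from the separated molecules, by 0.0 kcal/mol, which counts as about the same. The second model of that solvent adds a further case: going from the gas phase to the SMD (solvation model based on density) continuum model of acetonitrile at B3LYP-D3(BJ)/def2-SVP, in electronic energy, moves the barrier, counted from the separated molecules, by 0.3 kcal/mol, which counts as about the same. For toluene, going from the gas phase to a conductor-like polarizable continuum model of toluene at B3LYP-D3(BJ)/def2-SVP, in electronic energy, moves the barrier, counted from the separated molecules, by 0.0 kcal/mol, which counts as about the same. The second model of toluene completes the set: going from the gas phase to the SMD (solvation model based on density) continuum model of toluene at B3LYP-D3(BJ)/def2-SVP, in electronic energy, moves the barrier, counted from the separated molecules, by 1.0 kcal/mol, which counts as about the same.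

The step closes with a reaction energy in electronic energy between the minima at the two ends of the path at ωB97M-V/def2-TZVP//B3LYP-D3(BJ)/def2-SVP in the gas phase that comes to -17.2 kcal/mol. The same path shows a reaction energy in electronic energy between the minima at the two ends of the path at B3LYP-D3(BJ)/def2-SVP in the gas phase that comes to -12.5 kcal/mol. The separate molecules give a reaction energy in electronic energy between the separate, relaxed molecules of the two sides at ωB97M-V/def2-TZVP//B3LYP-D3(BJ)/def2-SVP in the gas phase that comes to -20.2 kcal/mol. The blind forecast of -17.0 kcal/mol for the reaction energy in electronic energy between the separate, relaxed molecules of the two sides at ωB97M-V/def2-TZVP//B3LYP-D3(BJ)/def2-SVP in the gas phase came out 3.2 kcal/mol too high.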